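`COc1ccc([C:8](=[O:6])[CH:4]=[C:10]=[O:7])cc1.[CH:3]#[CH:9]`

I start with what sits where. C8 carries the aryl ring with its methoxy group, and O6 is the carbonyl oxygen on C8. C4 carries one hydrogen and stands between C8 and C10. C10 is the ketene carbon, double-bonded to C4 and to O7. The partner is acetylene, with one hydrogen on C3 and one on C9. I write the step down: `COc1ccc([C:8](=[O:6])[CH:4]=[C:10]=[O:7])cc1.[CH:3]#[CH:9]>>COc1ccc(-[c:8]2[o:6][cH:3][cH:9][c:10](=[O:7])[cH:4]2)cc1`.

The step drawn here, read from left to right, is a [4+2] cycloaddition of an alpha-oxoketene with an alkyne to a 4H-pyran-4-one.

Two bonds form, O6-C3 and C10-C9. C8-C4 gains double-bond character, C4-C10 and C8-O6 drop to single bonds, and C3-C9 drops from a triple to a double bond. The product ring has six atoms.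

Now I turn to the forecaster, who saw the structures alone. The forecaster reasoned that C10 should be strongly electrophilic. It thought the aryl ring on C8 would feed electrons toward the oxygen end and lower the barrier. It reasoned that acetylene would be a poor nucleophile with a stiff triple bond, and it expected both features to keep the barrier up. The forecaster reasoned that pi bonds would be traded for new single bonds. It expected the loss of the cumulated ketene and the gain of a conjugated ring to make the reaction energy strongly negative.

I need a convention before any figure. the level is ωB97M-V/def2-TZVP//B3LYP-D3(BJ)/def2-SVP in the gas phase and the energies are given in electronic energy, unless something else is named; a barrier is counted from the separated molecules. The calculation gives a barrier of 23.0 kcal/mol in electronic energy above the separated molecules at ωB97M-V/def2-TZVP//B3LYP-D3(BJ)/def2-SVP in the gas phase. The blind forecast of 24.0 kcal/mol for the barrier in electronic energy above the separated molecules at ωB97M-V/def2-TZVP//B3LYP-D3(BJ)/def2-SVP in the gas phase lies 1.0 kcal/mol over the calculated value and counts as a hit.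

I go through the kinds of energy one at a time. With zero-point energy I write down a barrier of 24.2 kcal/mol in electronic energy with zero-point energy above the separated molecules at ωB97M-V/def2-TZVP//B3LYP-D3(BJ)/def2-SVP in the gas phase.

The enthalpy of activation is the difference in enthalpy between the saddle point and the separated molecules, the heat that must go in at constant pressure. Here I find a barrier of 23.3 kcal/mol in enthalpy above the separated molecules at ωB97M-V/def2-TZVP//B3LYP-D3(BJ)/def2-SVP in the gas phase.

Free energy is next, and the calculation has a barrier of 34.4 kcal/mol in free energy (harmonic, 1 atm) above the separated molecules at ωB97M-V/def2-TZVP//B3LYP-D3(BJ)/def2-SVP in the gas phase. Treating the low modes after Grimme, I get a barrier of 34.6 kcal/mol in free energy (low modes after Grimme, 1 atm) above the separated molecules at ωB97M-V/def2-TZVP//B3LYP-D3(BJ)/def2-SVP in the gas phase. I change the standard state and note a barrier of 32.5 kcal/mol in free energy (harmonic, 1 M) above the separated molecules at ωB97M-V/def2-TZVP//B3LYP-D3(BJ)/def2-SVP in the gas phase. With both changes I arrive at a barrier of 32.7 kcal/mol in free energy (low modes after Grimme, 1 M) above the separated molecules at ωB97M-V/def2-TZVP//B3LYP-D3(BJ)/def2-SVP in the gas phase.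

I keep the geometries and change the method. On the geometries optimised at B3LYP-D3(BJ)/def2-SVP, the saddle point's and those of the minima on both sides, the barrier in electronic energy above the separated molecules in the gas phase comes to 14.9 kcal/mol at B3LYP-D3(BJ)/def2-SVP, 16.8 kcal/mol at PBE0-D3(BJ)/def2-TZVP, 22.9 kcal/mol at ωB97X-D/6-311+G(d,p) and 23.0 kcal/mol at ωB97M-V/def2-TZVP. Measured from the geometry's own method, going from B3LYP-D3(BJ)/def2-SVP to PBE0-D3(BJ)/def2-TZVP//B3LYP-D3(BJ)/def2-SVP, in electronic energy in the gas phase, raises the barrier, counted from the separated molecules, by 1.9 kcal/mol. Then going from B3LYP-D3(BJ)/def2-SVP to ωB97X-D/6-311+G(d,p)//B3LYP-D3(BJ)/def2-SVP, in electronic energy in the gas phase, raises the barrier, counted from the separated molecules, by 8.0 kcal/mol.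

The continuum media come last, four of them. First, going from the gas phase to a conductor-like polarizable continuum model of acetonitrile at B3LYP-D3(BJ)/def2-SVP, in electronic energy, raises the barrier, counted from the separated molecules, by 3.2 kcal/mol. Second, going from the gas phase to the SMD (solvation model based on density) continuum model of acetonitrile at B3LYP-D3(BJ)/def2-SVP, in electronic energy, raises the barrier, counted from the separated molecules, by 2.6 kcal/mol. Third, going from the gas phase to a conductor-like polarizable continuum model of toluene at B3LYP-D3(BJ)/def2-SVP, in electronic energy, raises the barrier, counted from the separated molecules, by 1.8 kcal/mol. Fourth, going from the gas phase to the SMD (solvation model based on density) continuum model of toluene at B3LYP-D3(BJ)/def2-SVP, in electronic energy, raises the barrier, counted from the separated molecules, by 1.1 kcal/mol.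

Where does the step lead? The path ends with a reaction energy of -53.1 kcal/mol in electronic energy between the minima at the two ends of the path at ωB97M-V/def2-TZVP//B3LYP-D3(BJ)/def2-SVP in the gas phase. The geometry's own method has a reaction energy of -58.4 kcal/mol in electronic energy between the minima at the two ends of the path at B3LYP-D3(BJ)/def2-SVP in the gas phase. The two sides show a reaction energy of -56.6 kcal/mol in electronic energy between the separate, relaxed molecules of the two sides at ωB97M-V/def2-TZVP//B3LYP-D3(BJ)/def2-SVP in the gas phase. The blind forecast of -57.0 kcal/mol for the reaction energy in electronic energy between the separate, relaxed molecules of the two sides at ωB97M-V/def2-TZVP//B3LYP-D3(BJ)/def2-SVP in the gas phase lies 0.4 kcal/mol under the calculated value and counts as a hit.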